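Which bonds have to be made and broken in `CCC[C:4]1=[CH:9][C:3](=[O:10])[C:6](=[O:2])[O:1]1>>CCC[C:4]([CH:9]=[C:3]=[O:10])=[O:1].[C-:6]#[O+:2]`? The step drawn here, read from left to right, is a loss of carbon monoxide from a furan-2,3-dione to an alpha-oxoketene. You have one molecule on the left and two on the right. Read the left one around its ring: O1, C4, C9, C3, C6 and back to O1, a five-membered ring of four carbons and one oxygen. What sits on those atoms? C4 carries the propyl chain, has a single bond to the ring oxygen O1 and a double bond to C9. C9 carries one hydrogen. C3 and C6 are neighbouring carbonyl carbons: C3 bears O10, C6 bears O2, and C6 is also the carbon joined to O1. Now, what must go? O1-C6 breaks and C6-C3 breaks. These are the two ring bonds at C6, and they release C6 and O2 as a unit of their own. Does any bond form between atoms that were apart on the left? None does. What is new on the right? The ring is gone, and an open chain stands in its place. O1-C4 rises to a double bond, so C4 is now a ketone carbon bearing the propyl chain. C3-C9 rises to a double bond and C9-C4 drops to a single bond. C3 has O10 doubly bonded on both sides of the arrow, so it now bears a double bond to each of its two neighbours, the ketene unit. C6-O2, a double bond in the ring compound, is drawn as a triple bond in carbon monoxide, with a negative formal charge on C6 and a positive one on O2.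

On geometries from B3LYP-D3(BJ)/def2-SVP throughout: electronic energies in the gas phase, with barriers from the reactant at its lowest located minimum. This step's barrier is 27.4 kcal/mol at B3LYP-D3(BJ)/def2-SVP and 24.3 kcal/mol at B3LYP-D3(BJ)/def2-TZVP: it moves by -3.1 kcal/mol. The class's own record, 219 steps computed alike: a median move of -3.4 kcal/mol, eight of ten from -4.3 kcal/mol to -2.9 kcal/mol: this step lies inside that span. What to allow for on a next step of this class computed alike: 0.9 kcal/mol around the barrier at B3LYP-D3(BJ)/def2-SVP with the class's median added, as in eight of ten or more of these steps. For this step too the sum came within the allowance: 24.0 kcal/mol, 0.3 kcal/mol from its barrier at B3LYP-D3(BJ)/def2-TZVP.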